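The forecaster began from this drawing: `C[C:6]#[N+:4][N-:7]c1ccccc1.COC(=O)[CH:2]=[CH2:1]>>COC(=O)[C@@H:2]1[N:7](c2ccccc2)[N:4]=[C:6](C)[CH2:1]1`. The forecaster thought at once of the frontier orbitals. The step drawn here, read from left to right, is a 1,3-dipolar cycloaddition of a nitrile imine to an alkene. Partner A is `C[C:6]#[N+:4][N-:7]c1ccccc1`, which bears N4, C6 and N7, and partner B is `[CH2:1]=[CH:2]C(=O)OC`, which bears C1 and C2.

I read the drawing myself before I go on. C6 carries the methyl group. N7 carries the phenyl ring. N4 stands between them. C1 is the terminal carbon of the alkene, and C2 bears the ester group. Two bonds form: C6-C1 and N7-C2. The alkene bond C1-C2 drops to a single bond, and the triple bond C6-N4 drops to a double bond. The drawn product is a ring of five atoms. That much is settled.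

Now the forecast, one step at a time. The forecaster reasoned that the occupied frontier orbital of partner A would weigh most on C6. It expected the empty frontier orbital of partner B to weigh most on C1. The forecaster concluded that C6-C1 would form first and would be the shorter bond at the transition state. It argued that N7-C2 should lag since N7 would be tied into its phenyl ring and less nucleophilic. It expected the ester group on C2 to hold that bond back as well. The forecaster put a number on each of the two lengths. It reasoned that the second bond would still be long at the saddle point and that the ring would still be open. It concluded that the transition state would be early. The forecaster judged partner A a reactive species and partner B an activated one. It guessed a number for the barrier from that.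

I put the forecast aside. Now the calculation, one question at a time.

Where does C6-C1 stand at the saddle point? The optimised structure has a C6-C1 distance of 2.31 Å at the transition state. The forecast of 2.20 Å for C6-C1 came out 0.11 Å too short, which counts as a hit.

Where does N7-C2 stand? The same structure has an N7-C2 distance of 2.54 Å. The forecast of 2.60 Å for N7-C2 came out 0.06 Å too long, which counts as a hit.

I want the end point of both bonds as well. The product has a C6-C1 distance of 1.52 Å at the product end of the path and an N7-C2 distance of 1.47 Å.

Lengths are done. I move on to energies, and I fix the ground rules now. The level is ωB97M-V/def2-TZVP//B3LYP-D3(BJ)/def2-SVP in the gas phase, the energies are given in electronic energy and a barrier is counted from the separated molecules, unless something else is named.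

How high is the pass? The calculation gives a barrier of 8.4 kcal/mol above the complex of the two partners, in electronic energy at ωB97M-V/def2-TZVP//B3LYP-D3(BJ)/def2-SVP in the gas phase. The second figure, the one I will judge, is a barrier of -0.7 kcal/mol above the separated molecules, in electronic energy at ωB97M-V/def2-TZVP//B3LYP-D3(BJ)/def2-SVP in the gas phase. The blind forecast of 12.0 kcal/mol for the barrier in electronic energy above the separated molecules at ωB97M-V/def2-TZVP//B3LYP-D3(BJ)/def2-SVP in the gas phase came out 12.7 kcal/mol too high. The separated molecules first bind to a complex that lies 9.1 kcal/mol below them; the saddle point lies above that complex and below the separated molecules: hence the minus sign.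

I take that as it stands and look at the whole step. The step as drawn carries a -67.5 kcal/mol reaction energy between the separate, relaxed molecules of the two sides, in electronic energy at ωB97M-V/def2-TZVP//B3LYP-D3(BJ)/def2-SVP in the gas phase.

What does the saddle point cost each partner? The electronic distortion energy of partner A at B3LYP-D3(BJ)/def2-SVP in the gas phase, 7.9 kcal/mol, is larger than that of partner B, 2.1 kcal/mol. Against that cost stands an electronic interaction energy of -14.6 kcal/mol between the two distorted partners at the transition state at B3LYP-D3(BJ)/def2-SVP in the gas phase.

Next, the orbitals. Partner A has the HOMO of partner A at -5.4 eV at B3LYP-D3(BJ)/def2-SVP and the LUMO of partner A at -1.0 eV at B3LYP-D3(BJ)/def2-SVP. Partner B has the HOMO of partner B at -7.6 eV at B3LYP-D3(BJ)/def2-SVP and the LUMO of partner B at -1.4 eV at B3LYP-D3(BJ)/def2-SVP. The gap from the HOMO of partner B to the LUMO of partner A at B3LYP-D3(BJ)/def2-SVP, 6.6 eV, is larger than the gap from the HOMO of partner A to the LUMO of partner B at B3LYP-D3(BJ)/def2-SVP, 4.0 eV.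

Now I look inside the bonds. Bond orders are Wiberg bond orders in the IAO basis and charges are IAO charges, at B3LYP-D3(BJ)/def2-SVP.

I begin with the atoms that meet. On C6 I find a charge of 0.03 e on C6 at the reactant end of the path and a charge of 0.07 e on C6 at the transition state. On C1 I find a charge of -0.24 e on C1 at the reactant end of the path and a charge of -0.27 e on C1 at the transition state. On N7 I find a charge of -0.29 e on N7 at the reactant end of the path and a charge of -0.21 e on N7 at the transition state. On C2 I find a charge of -0.17 e on C2 at the reactant end of the path and a charge of -0.19 e on C2 at the transition state.

Then the bonds themselves. The saddle point shows C6-C1 with a bond order of 0.24 and N7-C2 with a bond order of 0.14. The bonds already present in the partners show C6-N4 with a bond order of 2.12, C1-C2 with a bond order of 1.68 and N4-N7 with a bond order of 1.41.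

How far has each new bond come? C6-C1 has made 24% of its change in bond order. N7-C2 has made 14% of its change in bond order. On average the two forming bonds stand at 19% of their change in bond order. The saddle point also has a synchronicity of 0.74 at the transition state. Along the path the bonds change in one stage, and along the path C6-C1 changes before N7-C2. The blind forecast that the transition state would be early holds: this is an early transition state.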